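`CO[c:8]1o[cH:5][cH:3][cH:6]1.CC(=O)/[CH:2]=[CH:1]/Cl`

Two new bonds have to be made: C8-C1 forms and C5-C2 forms. They join the furan `CO[c:8]1o[cH:5][cH:3][cH:6]1`, whose C8 bears the methoxy group, to the chloro enone `CC(=O)/[CH:2]=[CH:1]/Cl`, whose C1 bears the chlorine and whose C2 bears the acetyl group. Within the furan, C8-C6 drops to a single bond, C3-C5 drops to a single bond, and C6-C3 rises to a double bond. In the enone, C1-C2 drops to a single bond. No bond breaks outright. The result is the oxygen-bridged bicycle `CO[C@:8]12O[C@H:5]([CH:3]=[CH:6]1)[C@@H:2](C(C)=O)[C@@H:1]2Cl`. At the transition state the reacting atoms form a ring of six atoms, in the exo arrangement with the enone s-cis.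

How high is this saddle point, and how does the answer depend on the kind of energy in which it is quoted? A convention comes first: what follows is electronic energy at ωB97M-V/def2-TZVP on geometries from B3LYP-D3(BJ)/def2-SVP in the gas phase wherever nothing else is named, with each barrier counted from the separated molecules. On that footing the calculation finds a barrier in electronic energy above the separated molecules at ωB97M-V/def2-TZVP//B3LYP-D3(BJ)/def2-SVP in the gas phase that comes to 18.2 kcal/mol. Including the vibrational ground state leads to a barrier in electronic energy with zero-point energy above the separated molecules at ωB97M-V/def2-TZVP//B3LYP-D3(BJ)/def2-SVP in the gas phase that comes to 19.2 kcal/mol. Thermal terms come next, and going from electronic energy to enthalpy at B3LYP-D3(BJ)/def2-SVP in the gas phase moves the barrier, counted from the separated molecules, by 0.4 kcal/mol, which counts as about the same. What happens on passing to free energy? Here going from electronic energy to free energy (harmonic, 1 atm) at B3LYP-D3(BJ)/def2-SVP in the gas phase raises the barrier, counted from the separated molecules, by 14.8 kcal/mol, and the same saddle point then has a barrier in free energy (harmonic, 1 atm) above the separated molecules at ωB97M-V/def2-TZVP//B3LYP-D3(BJ)/def2-SVP in the gas phase that comes to 33.0 kcal/mol. The soft vibrations can be handled in another way, which yields a barrier in free energy (low modes after Grimme, 1 atm) above the separated molecules at ωB97M-V/def2-TZVP//B3LYP-D3(BJ)/def2-SVP in the gas phase that comes to 33.4 kcal/mol. One choice remains, the reference concentration. The standard state of a free energy for dissolved species is a fixed concentration of one mole per litre for every species, in place of the fixed pressure used for a gas. With the harmonic treatment this convention results in a barrier in free energy (harmonic, 1 M) above the separated molecules at ωB97M-V/def2-TZVP//B3LYP-D3(BJ)/def2-SVP in the gas phase that comes to 31.1 kcal/mol. With the alternative handling of the soft vibrations the computed value is a barrier in free energy (low modes after Grimme, 1 M) above the separated molecules at ωB97M-V/def2-TZVP//B3LYP-D3(BJ)/def2-SVP in the gas phase that comes to 31.5 kcal/mol.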